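Which bonds have to be made and broken in `C#[C:1][C:9](N)=O.C/[CH:6]=[CH:4]\C>>C#[C:1][C@@H:6](C)[C@@H:4](C)[C:9](N)=O`? Read the labels across the arrow: C6-C1 forms, C4-C9 forms, C9-C1 breaks, and C6-C4 drops to a single bond. You will also place this step in its class. By its class are meant the steps of two public data sets, computed anew, that share its pattern of bonds formed, broken and changed in order between the same elements.

What are the two molecules? One is propiolamide, a chain of three carbons. C1 is the inner carbon of a terminal alkyne, joined by a triple bond to an unlabelled carbon that carries one hydrogen. C9 is the carbonyl carbon of a primary amide: it bears the oxygen and the nitrogen, and its remaining bond goes to C1. The other molecule is a butene with its double bond in the middle of the chain, between C6 and C4. Each of these two atoms bears one hydrogen and one methyl group, and the two methyl groups are drawn cis.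

What happens to propiolamide here? C9-C1 is the one bond that breaks, so the molecule comes apart into its ethynyl unit and its amide unit. The ethynyl unit goes to C6, and the amide unit goes to C4. Which atoms take part at the saddle point? Four of them: C1, C9, C4 and C6, the reacting atoms, form a ring of four atoms there.

And the product? It is an open chain with a new carbon-carbon bond at each end of the old double bond. C6 now bears the ethynyl group, a methyl group and a hydrogen, and C4 bears the amide group, a methyl group and a hydrogen. Both atoms are drawn as stereocentres.

Both barriers are electronic energies in the gas phase, counted from the separated molecules, on geometries from B3LYP-D3(BJ)/def2-SVP. 80.3 kcal/mol at B3LYP/def2-SVP, 72.7 kcal/mol at B3LYP-D3(BJ)/def2-SVP: this step's barrier moves by -7.6 kcal/mol between the two. That move has a median of -7.1 kcal/mol in its class (189 steps computed alike) and runs from -8.6 kcal/mol to -5.6 kcal/mol in eight of ten: this step lies inside that span. A next step of this class computed alike: its barrier at B3LYP/def2-SVP plus the class's median, give or take 1.5 kcal/mol, is what to expect at B3LYP-D3(BJ)/def2-SVP: it held in eight of ten or more of these steps. For this step too the sum came within the allowance: 73.2 kcal/mol, 0.5 kcal/mol from its barrier at B3LYP-D3(BJ)/def2-SVP; with nothing added the two barriers lie 7.6 kcal/mol apart; this step is itself among the 189 steps counted.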